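`COc1ccc(/[CH:5]=[S+:9]/[O-:3])cc1.C[C:2]#[C:1]Br>>COc1ccc([C@@H:5]2[S:9][O:3][C:2](C)=[C:1]2Br)cc1`

`CC(C)/[CH:5]=[S+:9]/[O-:3].C[C:2]#[C:1]Br>>CC(C)[C@@H:5]1[S:9][O:3][C:2](C)=[C:1]1Br`

Each of the two reactions drawn here, read from left to right, is a 1,3-dipolar cycloaddition of a sulfine (a thiocarbonyl oxide) to an alkyne.

Same in both the 4-methoxyphenyl member and the isopropyl member: the alkyne and the sulfine core. The alkyne is a three-carbon chain with a triple bond between C1 and C2; C1 carries bromine and C2 carries a methyl group. In the sulfine, C5 is double-bonded to S9 and S9 carries O3, drawn with a positive charge on S9 and a negative charge on O3; C5 also holds one hydrogen. The sulfine's ends, C5 and O3, add across the alkyne: C5-C1 forms and O3-C2 forms, so two new bonds close a ring. No bond is drawn as breaking. C5-S9 drops to a single bond, and C1-C2 is a double bond in the products. The one group that differs sits directly on C5, an atom that gains a bond. In the 4-methoxyphenyl member it is a benzene ring with a methoxy group para to C5; in the isopropyl member it is an isopropyl group, attached through its branching carbon. Each product is a five-membered ring of C5, S9, O3, C2 and C1, with sulfur and oxygen as neighbours and no formal charges left. Bromine stays on C1, the methyl group on C2, and C5 is a stereocentre holding the varied group and its hydrogen.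

The geometries come from B3LYP-D3(BJ)/def2-SVP for both levels; the zero of both barriers is the separated molecules; all barriers here are electronic energies in the gas phase; two barriers that lie 1.0 kcal/mol or less apart count as too close to call.

At B3LYP-D3(BJ)/def2-SVP the calculation gives 8.4 kcal/mol for the 4-methoxyphenyl member and 9.5 kcal/mol for the isopropyl member: the two lie 1.1 kcal/mol apart, and the 4-methoxyphenyl member has the lower barrier.

At ωB97M-V/def2-TZVP the barrier is 17.7 kcal/mol for the 4-methoxyphenyl member and 20.1 kcal/mol for the isopropyl member; between the two lies a gap of 2.4 kcal/mol, the 4-methoxyphenyl member being the lower.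

The barriers move by +9.3 kcal/mol for the 4-methoxyphenyl member and by +10.6 kcal/mol for the isopropyl member between B3LYP-D3(BJ)/def2-SVP and ωB97M-V/def2-TZVP; the isopropyl member's barrier less the 4-methoxyphenyl member's makes a gap of +1.1 kcal/mol before the change and of +2.4 kcal/mol after, a move of 1.3 kcal/mol.

Among 562 counted pairs that 457 reactions of the class form, a single barrier moves by a median of 10.3 kcal/mol, the gap of a pair by a median of 0.5 kcal/mol, signs left aside; eight of ten gaps keep within 1.1 kcal/mol; where the gap is called at B3LYP-D3(BJ)/def2-SVP, in 276 pairs, the order holds at ωB97M-V/def2-TZVP in 214, turns in none and is too close to call in 62; this pair is one of those counted.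

Where a further pair of the class comes in, carry the gap over from B3LYP-D3(BJ)/def2-SVP to ωB97M-V/def2-TZVP unchanged and allow 1.1 kcal/mol, which covers eight cases of ten; a single barrier is another matter: its median move, 10.3 kcal/mol, is at least twice the gap's, 0.5 kcal/mol; how true either level is lies outside these numbers.

With 1.3 kcal/mol, the move of this pair's gap lies beyond the 1.1 kcal/mol that eight of ten keep; the 4-methoxyphenyl member has the lower barrier at B3LYP-D3(BJ)/def2-SVP and at ωB97M-V/def2-TZVP alike: the order holds.

How often such an estimate holds was counted on some computed cases of the class; for further cases it may hold less often.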